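Notes on one ketene pair, for my later self. The forecaster could see the two reactants and the product as drawn, the bonds that change, the level and the medium. It could see no energy, no length and no bond order from the calculation.

As drawn, from left to right, this step is a [2+2] cycloaddition of two ketenes to a 4-alkylidene beta-lactone (the diketene type).

Partner A is `CC=[C:4]=[O:5]`, which bears C4 and O5, and partner B is `CO[CH:7]=[C:3]=O`, which bears C3 and C7.

Reading the drawing: C4 is the central carbon of partner A and O5 is its oxygen, and the methyl group sits on the carbon next to C4. C3 is the central carbon of partner B and C7 is its terminal carbon, which carries the methoxy group. Two bonds form, C7-C4 and C3-O5, and C7-C3 and C4-O5 each drop to a single bond. The product as drawn holds a four-membered ring. The carbon with the methyl group stays double-bonded to C4, outside that ring, and C3 keeps its other oxygen as a carbonyl.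

Now the reasoning from the structures alone. The forecaster reasoned that a central ketene carbon would be the electrophilic site and the terminal carbon of the other ketene the nucleophilic one. It reasoned that the methoxy group on C7 would make attack of C7 on C4 the leading event. The forecaster pictured O5 swinging toward C3 only once charge had built on O5. It expected C7-C4 to be partly formed at the transition state and C3-O5 to be much longer and hardly engaged. The forecaster concluded that the transition state would be central, since one bond should be partly formed and the other only nascent. The forecaster argued that twisting two cumulenes should cost energy and that the methoxy group should lower that cost relative to a plain ketene pair.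

So, to the optimised saddle point. How far apart are the reacting atoms there? Start with the carbon-carbon contact, where the optimised structure has C7-C4 at 1.96 Å at the transition state. The forecast of 2.05 Å for C7-C4 was 0.09 Å too long, which counts as a hit. The carbon-oxygen contact comes out in the calculation as C3-O5 at 2.38 Å. The forecast of 2.45 Å for C3-O5 was 0.07 Å too long, which counts as a hit. For scale, the finished ring has C7-C4 at 1.52 Å at the product end of the path and C3-O5 at 1.39 Å.

Lengths are one ruler and bond orders are the other. Bond orders are Wiberg bond orders in the IAO basis and charges are IAO charges, at B3LYP-D3(BJ)/def2-SVP. How far has each bond come? The two new contacts show C7-C4 with a bond order of 0.39 at the transition state and C3-O5 with a bond order of 0.13. The other two bonds in play carry C7-C3 with a bond order of 1.29 and C4-O5 with a bond order of 1.62. Progress is the handier way to write this down: C7-C4 has covered 41% of the way to its product bond order, and C3-O5 has covered 13% of the way to its product bond order. On average the two forming bonds stand at 27% of their change in bond order. The blind forecast that the transition state would be central does not hold: the saddle point is early. Along the path C3-O5 lags behind C7-C4, and the path has a single stage.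

Where does the charge sit? On partner B, the computed charges pair C7 with a charge of -0.15 e at the reactant end of the path with C7 with a charge of -0.06 e at the transition state. On partner A, the oxygen pairs O5 with a charge of -0.29 e at the reactant end of the path with O5 with a charge of -0.45 e at the transition state.

Now the energies. Unless something else is named, an energy here is an electronic energy at ωB97M-V/def2-TZVP on geometries from B3LYP-D3(BJ)/def2-SVP in the gas phase, and a barrier is counted from the separated molecules. Between the partners, the gap from the HOMO of partner A to the LUMO of partner B at B3LYP-D3(BJ)/def2-SVP, 4.5 eV, and the gap from the HOMO of partner B to the LUMO of partner A at B3LYP-D3(BJ)/def2-SVP, 4.7 eV, are about the same. Across the whole step, the calculation has a -39.8 kcal/mol reaction energy in electronic energy between the separate, relaxed molecules of the two sides at ωB97M-V/def2-TZVP//B3LYP-D3(BJ)/def2-SVP in the gas phase.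

What does the climb cost, and which partner pays? Split into its parts at the saddle point, the 14.5 kcal/mol of electronic energy to distort partner A, the 10.6 kcal/mol of electronic energy to distort partner B and the electronic interaction energy of -13.0 kcal/mol between them add up to the barrier of 12.1 kcal/mol in electronic energy above the separated molecules at B3LYP-D3(BJ)/def2-SVP in the gas phase. The electronic distortion energy of partner A at B3LYP-D3(BJ)/def2-SVP in the gas phase, 14.5 kcal/mol, is larger than that of partner B, 10.6 kcal/mol. The closing figure for the climb is a 14.7 kcal/mol barrier in electronic energy above the separated molecules at ωB97M-V/def2-TZVP//B3LYP-D3(BJ)/def2-SVP in the gas phase. The blind forecast of 23.0 kcal/mol for the barrier in electronic energy above the separated molecules at ωB97M-V/def2-TZVP//B3LYP-D3(BJ)/def2-SVP in the gas phase was 8.3 kcal/mol too high.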